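In the reaction as drawn, `[H]/N=[C:6](\[NH:2][C:1]#N)[NH:8]N>>N#[C:1][NH:8]N.N=[C:6]=[NH:2]`, a cyano group sits on N2, an amino group sits on N8, and C6 stands between those two nitrogens with an imine nitrogen as its third neighbour. The steps classed with this one are steps that start from one molecule, taken from a public data set and computed anew; they share one pattern of bonds with it: a carbon-nitrogen bond forms, two carbon-nitrogen bonds break and a carbon-nitrogen single bond becomes a double bond. Of a structure only the changing bonds, and which of them have an atom in common, decide on membership; 10 non-hydrogen atoms is the largest member's size.

The reactant is one open-chain molecule of two carbons and five nitrogens, and every neighbour of each carbon is a nitrogen. C6 is the carbon of a guanidine core, double-bonded to the imine nitrogen and single-bonded to N2 and N8. C1 is the nitrile carbon, triple-bonded to its own nitrogen and single-bonded to N2. N2 and N8 each carry one hydrogen, and N8 is the inner nitrogen of a hydrazine unit. In this step N8-C1 forms, N2-C1 breaks, N8-C6 breaks, and N2-C6 rises to a double bond. At the saddle point the reacting atoms C1, N2, C6 and N8 form a ring of four atoms. The one molecule ends up as two. One is a hydrazine whose N8 now bears the cyano group. The other is carbodiimide, where C6 bears two double bonds to nitrogen and N2 bears one hydrogen.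

The geometries come from B3LYP-D3(BJ)/def2-SVP; the barriers, electronic energies in the gas phase, count from the minimum at the reactant end of the path. The barrier of this step: 59.1 kcal/mol at M06-2X/def2-TZVP; 57.6 kcal/mol at ωB97M-V/def2-TZVP; the move, -1.5 kcal/mol. The 162 steps of its class computed alike show -1.2 kcal/mol in the median for that change, eight of ten between -1.9 kcal/mol and -0.5 kcal/mol: this step lies inside that span. Take the barrier at M06-2X/def2-TZVP of a next step computed alike and add the median of its class; the barrier at ωB97M-V/def2-TZVP should lie within 0.7 kcal/mol of that: in the class itself that held for eight of ten or more of the steps. If nothing is added, this step's barrier at M06-2X/def2-TZVP is 1.5 kcal/mol off the one at ωB97M-V/def2-TZVP; once the median is added the distance is 0.3 kcal/mol (the sum: 57.9 kcal/mol): within the allowance. This step belongs to the 162 steps counted.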